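`Cl[C:3]([CH:7]=[CH2:6])=[CH2:9].O=C(C(F)(F)F)[CH:2]=[CH2:8]`

Read as drawn, the two reactions share one partner, `[CH2:8]=[CH:2]C(=O)C(F)(F)F`, whose C2 carries the trifluoromethyl ketone and is doubly bonded to C8. The other partner is a diene that differs in the group on C3: chlorine in `[CH2:6]=[CH:7][C:3](=[CH2:9])Cl`, a methyl group in `[CH2:6]=[CH:7][C:3](=[CH2:9])C`. The two new bonds are C6-C2 and C9-C8, and the ring closed in the product has six atoms. C7-C3 rises to a double bond, and C3-C9, C6-C7 and C2-C8 drop to single bonds. The varied group stands on an atom that forms no new bond, directly beside C9, and C7 separates it from C6.

From the structures one would expect the group on C3 to act through how well the diene can give electron density to the dienophile. The forecaster reasoned that a methyl group would donate electron density to the diene and lower the barrier. Chlorine was expected to donate through its lone pairs and to withdraw inductively. The forecaster judged that the net effect of chlorine would be a slight deactivation relative to methyl. The forecaster reasoned that a group on C3 would have only a secondary influence on the diene termini. The forecaster expected the methyl member to have the lower barrier and guessed a figure for the gap.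

Barriers are counted from the separated molecules; unless something else is named they are given in electronic energy, in the gas phase, at ωB97M-V/def2-TZVP//B3LYP-D3(BJ)/def2-SVP. The blind forecast that the methyl member would have the lower barrier holds: the barrier in electronic energy above the separated molecules at ωB97M-V/def2-TZVP//B3LYP-D3(BJ)/def2-SVP in the gas phase for the chloro member, 12.7 kcal/mol, is higher than that for the methyl member, 11.1 kcal/mol. On the size of the gap, the blind forecast of 1.5 kcal/mol for the gap by which the methyl member would lie below the other, both barriers taken in electronic energy above the separated molecules at ωB97M-V/def2-TZVP//B3LYP-D3(BJ)/def2-SVP in the gas phase, came out 0.1 kcal/mol too small, which counts as a hit. In the calculation, the barrier in electronic energy above the separated molecules at ωB97M-V/def2-TZVP//B3LYP-D3(BJ)/def2-SVP in the gas phase of the chloro member lies 1.6 kcal/mol above that of the methyl member.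

The saddle points come next. Bond orders are Wiberg bond orders in the IAO basis and charges are IAO charges, at B3LYP-D3(BJ)/def2-SVP. The bond beside the varied group is C9-C8, and the charges on the four atoms that form new bonds belong with it. The two members are about the same in the C9-C8 distance, the charge on C6, the charge on C9, the charge on C2 and the charge on C8, all at the transition state.

At the other end of the diene, C6 meets C2. The optimised structures have C6-C2 measuring 2.70 Å at the transition state of the chloro member and C6-C2 measuring 2.73 Å at the transition state of the methyl member. Within the chloro member, C6-C2 at the transition state of the chloro member, 2.70 Å, is longer than C9-C8, 2.05 Å. Within the methyl member, C9-C8 at the transition state of the methyl member, 2.05 Å, is shorter than C6-C2, 2.73 Å. At the transition state of the chloro member, C6-C2 is less advanced than C9-C8, and at the transition state of the methyl member, C6-C2 is less advanced than C9-C8. As for the position along the path, the transition state is early in both members.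

Where the step ends, the reaction energy in electronic energy between the separate, relaxed molecules of the two sides at ωB97M-V/def2-TZVP//B3LYP-D3(BJ)/def2-SVP in the gas phase for the methyl member, -47.3 kcal/mol, and that for the chloro member, -48.0 kcal/mol, are about the same. For comparison, the barrier in electronic energy above the separated molecules at B3LYP-D3(BJ)/def2-SVP in the gas phase for the methyl member, 3.3 kcal/mol, is lower than that for the chloro member, 5.1 kcal/mol.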